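In `[H]/[N:9]=[CH:4]\N.C=N[CH:5]([NH2:6])[CH2:8]C>>[H]/[N:6]=[CH:5]/N=C.C[CH2:8][CH:4](N)[NH2:9]`, C4-C8 and N9-H6 have to be made, and C8-C5 and H6-N6 have to be broken. A carbon-carbon bond forms, a hydrogen-nitrogen bond forms, a carbon-carbon bond breaks, a hydrogen-nitrogen bond breaks, a carbon-nitrogen single bond becomes a double bond and a carbon-nitrogen double bond becomes a single bond: this pattern the step shares with the other members of its class, steps that start from two molecules, all from a public data set, all recomputed at one level. Of a structure only the changing bonds, and which of them have an atom in common, decide on membership; 10 non-hydrogen atoms is the largest member's size.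

What does each molecule bring to these bonds? The molecule `[H]/[N:9]=[CH:4]\N` has a single carbon, C4, which bears a hydrogen and an amino group and is doubly bonded to N9. N9 bears one hydrogen.

The partner `C=N[CH:5]([NH2:6])[CH2:8]C` has its reacting carbon at C5. This atom bears a hydrogen, the amino group of N6, an ethyl group attached through C8, and a nitrogen that is doubly bonded to a methylene carbon. H6 is one of the two hydrogens on N6.

Which bonds change while their atoms stay joined? C5-N6 rises to a double bond, and C4-N9 drops to a single bond.

How do the reacting atoms stand at the saddle point? There C4, C8, C5, N6, H6 and N9 form a ring of six atoms.

What is new in the products? In `[H]/[N:6]=[CH:5]/N=C`, N6 bears one hydrogen across its new double bond to C5. In `C[CH2:8][CH:4](N)[NH2:9]`, C4 bears the ethyl group and two amino groups, with N9 now an amino nitrogen holding the former H6.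

Measured from the separated molecules, the two barriers share one level, B3LYP-D3(BJ)/def2-SVP in the gas phase, which also gave geometries and harmonic frequencies; in this class two molecules meet at the saddle point. The zero-point energy is the vibrational energy left at absolute zero; the saddle point's share less the starting point's is added to the electronic barrier. With zero-point energy the barrier of this step reads 60.3 kcal/mol, in electronic energy 62.2 kcal/mol: they differ by the correction, -1.9 kcal/mol. In the 91 steps counted for this class the median correction is -1.6 kcal/mol, four in five from -3.0 kcal/mol to -0.1 kcal/mol; this step's correction lies inside that range. For a further step of the class: its electronic barrier less 1.6 kcal/mol, margin 1.5 kcal/mol: enough in at least four of five counted steps. Applied here the rule yields 60.6 kcal/mol, the calculation 60.3 kcal/mol; that leaves 0.3 kcal/mol, which is inside the margin. This step's electronic barrier is better taken from ωB97M-V/def2-TZVP, which on the same geometries gives 76.4 kcal/mol.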